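A ring of six reacting atoms stands at the saddle point of this reaction, and its shape there is endo: `C[C:2](=[CH2:4])[C:8](F)=[CH2:7].c1coc(C[CH:9]=[O:6])n1>>C[C:2]1=[C:8](F)[CH2:7][O:6][C@H:9](Cc2ncco2)[CH2:4]1`.

As drawn, from left to right, this step is a hetero-Diels-Alder reaction of a diene with a heterodienophile.

Which atoms are they, and what has to change among them? They are C4, C2, C8, C7, O6 and C9. The drawing puts a methyl group on C2 and fluorine on C8, while C9 is the aldehyde carbon and carries a methylene group joined to the oxazole ring. C4-C9 forms, and C7-O6 forms. C4-C2 and C8-C7 drop to single bonds, C9-O6 drops to a single bond, and C2-C8 rises to a double bond.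

A barrier is always a barrier at some level, so which level stands behind these structures? The saddle point and the minima on both sides were optimised at B3LYP-D3(BJ)/def2-SVP, and every other level here is a single point on those geometries. How high is the barrier at the level of the geometry? What does each other level give for this saddle point? And by how much does each differ?

The setting, unless another is named: electronic energy, B3LYP-D3(BJ)/def2-SVP, the gas phase, with a barrier measured from the separated molecules. The calculation puts this step at a 17.9 kcal/mol barrier above the separated molecules, in electronic energy at B3LYP-D3(BJ)/def2-SVP in the gas phase. What does the next level say? A single point brings a 19.1 kcal/mol barrier above the separated molecules, in electronic energy at PBE0-D3(BJ)/def2-TZVP//B3LYP-D3(BJ)/def2-SVP in the gas phase. The next functional comes with two basis sets. One brings a 21.1 kcal/mol barrier above the separated molecules, in electronic energy at M06-2X/6-31G(d)//B3LYP-D3(BJ)/def2-SVP in the gas phase. The other brings a 23.6 kcal/mol barrier above the separated molecules, in electronic energy at M06-2X/6-311+G(d,p)//B3LYP-D3(BJ)/def2-SVP in the gas phase. Of the remaining pair, one level brings a 24.8 kcal/mol barrier above the separated molecules, in electronic energy at ωB97M-V/def2-TZVP//B3LYP-D3(BJ)/def2-SVP in the gas phase. The other brings a 25.0 kcal/mol barrier above the separated molecules, in electronic energy at ωB97X-D/def2-TZVP//B3LYP-D3(BJ)/def2-SVP in the gas phase.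

Now the reaction energies, in the same order. The level of the geometry comes to a reaction energy of -28.7 kcal/mol between the separate, relaxed molecules of the two sides, in electronic energy at B3LYP-D3(BJ)/def2-SVP in the gas phase. The next single point brings a reaction energy of -31.7 kcal/mol between the separate, relaxed molecules of the two sides, in electronic energy at PBE0-D3(BJ)/def2-TZVP//B3LYP-D3(BJ)/def2-SVP in the gas phase. The two basis sets of the next functional bring a reaction energy of -34.1 kcal/mol between the separate, relaxed molecules of the two sides, in electronic energy at M06-2X/6-31G(d)//B3LYP-D3(BJ)/def2-SVP in the gas phase and a reaction energy of -29.2 kcal/mol between the separate, relaxed molecules of the two sides, in electronic energy at M06-2X/6-311+G(d,p)//B3LYP-D3(BJ)/def2-SVP in the gas phase. The remaining pair brings a reaction energy of -28.3 kcal/mol between the separate, relaxed molecules of the two sides, in electronic energy at ωB97M-V/def2-TZVP//B3LYP-D3(BJ)/def2-SVP in the gas phase and a reaction energy of -27.5 kcal/mol between the separate, relaxed molecules of the two sides, in electronic energy at ωB97X-D/def2-TZVP//B3LYP-D3(BJ)/def2-SVP in the gas phase.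

How far, then, does each barrier lie from that of the level of the geometry? Keeping the same order, with B3LYP-D3(BJ)/def2-SVP as the reference, PBE0-D3(BJ)/def2-TZVP//B3LYP-D3(BJ)/def2-SVP gives a barrier, counted from the separated molecules, that is 1.2 kcal/mol higher, in electronic energy in the gas phase. For the next functional, with B3LYP-D3(BJ)/def2-SVP as the reference, M06-2X/6-31G(d)//B3LYP-D3(BJ)/def2-SVP gives a barrier, counted from the separated molecules, that is 3.2 kcal/mol higher, in electronic energy in the gas phase. On its other basis set, with B3LYP-D3(BJ)/def2-SVP as the reference, M06-2X/6-311+G(d,p)//B3LYP-D3(BJ)/def2-SVP gives a barrier, counted from the separated molecules, that is 5.7 kcal/mol higher, in electronic energy in the gas phase. Within the remaining pair, with B3LYP-D3(BJ)/def2-SVP as the reference, ωB97M-V/def2-TZVP//B3LYP-D3(BJ)/def2-SVP gives a barrier, counted from the separated molecules, that is 6.9 kcal/mol higher, in electronic energy in the gas phase. Finally, with B3LYP-D3(BJ)/def2-SVP as the reference, ωB97X-D/def2-TZVP//B3LYP-D3(BJ)/def2-SVP gives a barrier, counted from the separated molecules, that is 7.1 kcal/mol higher, in electronic energy in the gas phase.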